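`c1ccc([N+:3](=[CH2:9])[O-:5])cc1.N#CC[CH:2]=[CH2:6]`

What happens to the barrier of this ring closure when the group on N3 is swapped for another?

Let us start with what the drawings show, before any energy comes in. On one side stands a nitrone. N3 carries a formal positive charge, it is bonded to O5, which carries the formal negative charge, and it is joined by a double bond to C9, a methylene end. On the other side stands the alkene `[CH2:6]=[CH:2]CC#N`. Its C6 is a methylene end, and its C2 carries a methylene carbon with the cyano group on it. The group that varies sits on N3, so it is a direct neighbour of a reacting atom, and C9 and O5 are bonded to that same atom.

Here is the reaction for the phenyl member, with its labels: `c1ccc([N+:3](=[CH2:9])[O-:5])cc1.N#CC[CH:2]=[CH2:6]>>N#CC[C@@H:2]1[CH2:9][N:3](c2ccccc2)[O:5][CH2:6]1`. Two bonds form in every member, C9-C2 and O5-C6. C9-N3 drops to a single bond, and C2-C6 drops to a single bond. At the transition state the reacting atoms form a ring of five atoms. The product `N#CC[C@H:2]1[CH2:6][O:5][N:3](c2ccccc2)[CH2:9]1` keeps N3, C9, C2, C6 and O5 in one ring, with the varied group on N3 and the cyano arm on C2.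

Now look at the five nitrones, which differ in that one place. In the phenyl member `[CH2:9]=[N+:3]([O-:5])c1ccccc1` a ring carbon is bonded to N3, and that ring is drawn with six atoms and alternating double bonds. In the next three a methylene carbon is bonded to N3: the ethyl member `[CH2:9]=[N+:3]([O-:5])CC`, the (methoxycarbonyl)methyl member `[CH2:9]=[N+:3]([O-:5])CC(=O)OC` and the allyl member `C=CC[N+:3](=[CH2:9])[O-:5]`. What stands behind that methylene carbon tells these three apart: a methyl group in the ethyl member, the ester group in the (methoxycarbonyl)methyl member, a carbon-carbon double bond in the allyl member. The cyclopropyl member `[CH2:9]=[N+:3]([O-:5])C1CC1` again has a ring carbon on N3, this time in a saturated ring of three atoms. So we have two groups of drawings, ring carbon on N3 and methylene carbon on N3.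

Before we look at any number, let us hear what a forecaster made of these structures. The forecaster reasoned that the nitrone would govern the barrier, with the same alkene throughout. The forecaster reasoned that the small ethyl group would raise the occupied level of the nitrone and that this member would have the lowest barrier. The forecaster judged that the allyl group would behave nearly like ethyl and that it would come second, since its double bond would be insulated by one saturated carbon. The forecaster expected that the ester of the (methoxycarbonyl)methyl group would draw electrons away and would weaken the main interaction with the alkene, and that this member would sit in the middle. The forecaster argued that the cyclopropyl ring would conjugate with the nitrone and would stabilise the reactant more than the transition state, and that this member would stand above those three. The forecaster reasoned that the phenyl group would conjugate most strongly and would pay the most on the way to a pyramidal nitrogen, and that the phenyl member would have the highest barrier.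

Now to the calculation, and a word on how its energies are counted: barriers are counted from the separated molecules; unless something else is named they are given in electronic energy, in the gas phase, at ωB97M-V/def2-TZVP//B3LYP-D3(BJ)/def2-SVP.

Here are the barriers themselves. The blind forecast that the barriers would rise in the order the ethyl member, the allyl member, the (methoxycarbonyl)methyl member, the cyclopropyl member and the phenyl member does not hold: in rising order of the barrier in electronic energy above the separated molecules at ωB97M-V/def2-TZVP//B3LYP-D3(BJ)/def2-SVP in the gas phase: the phenyl member, 7.8 kcal/mol; the (methoxycarbonyl)methyl member, 10.5 kcal/mol; the allyl member, 11.8 kcal/mol, and the ethyl member, 12.0 kcal/mol, and the cyclopropyl member, 12.3 kcal/mol, about the same. Across the five members there is a range of 4.5 kcal/mol between the lowest and the highest value of the barrier in electronic energy above the separated molecules at ωB97M-V/def2-TZVP//B3LYP-D3(BJ)/def2-SVP in the gas phase in the series.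

Let us take further quantities one at a time, and the reaction energy comes up next. In rising order of the reaction energy in electronic energy between the separate, relaxed molecules of the two sides at ωB97M-V/def2-TZVP//B3LYP-D3(BJ)/def2-SVP in the gas phase: the phenyl member, -39.4 kcal/mol; the (methoxycarbonyl)methyl member, -37.0 kcal/mol; the allyl member, -34.0 kcal/mol, and the cyclopropyl member, -34.0 kcal/mol, and the ethyl member, -33.7 kcal/mol, about the same.

Does the reaction energy go along with the barrier here?

Among the five members, in every pair that differs in both, the lower barrier in electronic energy above the separated molecules at ωB97M-V/def2-TZVP//B3LYP-D3(BJ)/def2-SVP in the gas phase goes with the lower reaction energy between the separate, relaxed molecules of the two sides.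

Now we turn to the transition states themselves. The bond orders are of Wiberg's kind, in the IAO basis, at B3LYP-D3(BJ)/def2-SVP.

How far have the new bonds come at the saddle point? Take the phenyl member. The transition state of the phenyl member is early, and the two forming bonds have made 37% of their change in bond order on average at the transition state of the phenyl member. Bond by bond, C9-C2 stands at 39% of its change in bond order, and O5-C6 stands at 34% of its change in bond order.

The allyl member comes next. The transition state of the allyl member is early, and the two forming bonds have made 40% of their change in bond order on average at the transition state of the allyl member.

Three members remain. The transition state of the ethyl member is central, and the two forming bonds have made 40% of their change in bond order on average at the transition state of the ethyl member. Likewise, the transition state of the (methoxycarbonyl)methyl member is central, and the two forming bonds have made 41% of their change in bond order on average at the transition state of the (methoxycarbonyl)methyl member. For the last of the three, the transition state of the cyclopropyl member is central, and the two forming bonds have made 42% of their change in bond order on average at the transition state of the cyclopropyl member.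

One question remains: how evenly do the two new bonds grow? Go back to our two groups of drawings. The two groups with a ring carbon on N3 come with a synchronicity of 0.93 at the transition state of the phenyl member and a synchronicity of 0.93 at the transition state of the cyclopropyl member. The three groups with a methylene carbon on N3 show a synchronicity of 0.95 at the transition state of the ethyl member, a synchronicity of 0.94 at the transition state of the (methoxycarbonyl)methyl member and a synchronicity of 0.97 at the transition state of the allyl member.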